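`Br[C:2]#[N+:4][O-:8].CC(C)/[CH:6]=[CH:9]/[N+](=O)[O-]`

Let us draw the ring first: C2, N4, O8, C9 and C6, five atoms, and every bond that changes lies on it. Three of them come from `Br[C:2]#[N+:4][O-:8]`, where C2 carries the bromine, N4 bears the formal positive charge and O8 the formal negative one. The other two come from `CC(C)/[CH:6]=[CH:9]/[N+](=O)[O-]`, where C6 holds the isopropyl group and C9 holds the nitro group, the two groups on opposite sides of the double bond as drawn.

Now the product, `CC(C)[C@@H:6]1[C:2](Br)=[N:4][O:8][C@H:9]1[N+](=O)[O-]`. We read off the bookkeeping. C2-C6 forms. O8-C9 forms. The triple bond drawn for C2-N4 becomes a double bond in the ring, and C6-C9 drops to a single bond. The bromine stays on C2, the nitro group stays on C9, and C9 is now bonded to the ring oxygen as well. C6 and C9 have both become stereocentres.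

So what do we want to know? Where along the way does the transition state lie? How high is it? And do the two new bonds close as a pair, or one after the other? We leave all three open and walk the path from the reactant end.

Two conventions before any number goes on the board. For the bonds, bond orders are Wiberg bond orders in the IAO basis and charges are IAO charges. For the energies, energies are given in electronic energy at B3LYP-D3(BJ)/def2-SVP in the gas phase, unless something else is named, and a barrier is counted from the complex of the two partners.

We start at the reactant end of the stretch and look at the two gaps, carbon to carbon on one side of the ring and oxygen to carbon on the other. In the calculation, 1% into the stretch of the path in which the bonds change, the electronic energy at B3LYP-D3(BJ)/def2-SVP in the gas phase stands at 7.6 kcal/mol above the complex of the two partners; C2-C6 is 2.55 Å long (bond order 0.07), O8-C9 is 2.63 Å long (0.04).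

Next we ask for the top of the profile. The computed path has a barrier of 12.1 kcal/mol in electronic energy above the complex of the two partners at B3LYP-D3(BJ)/def2-SVP in the gas phase. On the same geometries, the second method yields a barrier of 15.2 kcal/mol in electronic energy above the complex of the two partners at ωB97M-V/def2-TZVP//B3LYP-D3(BJ)/def2-SVP in the gas phase. As for its place, the transition state comes at 29% of the stretch of the path in which the bonds change.

Beyond the top, we keep our eyes on the same two distances and their bond orders, and on where the energy stands relative to our zero. On the product side, 77% into the stretch of the path in which the bonds change, the electronic energy at B3LYP-D3(BJ)/def2-SVP in the gas phase stands at 15.1 kcal/mol below the complex of the two partners; C2-C6 is 1.62 Å long (bond order 0.90), O8-C9 is 1.85 Å long (0.70).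

That leaves the question of sequence, which we put to each bond in turn. On the carbon side, C2-C6 reaches half of its change at 42% of the stretch of the path in which the bonds change. On the oxygen side, O8-C9 reaches half of its change at 58% of that stretch. For the sequence as a whole, along the path C2-C6 changes before O8-C9.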